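The question is how the two orientations in which this aryl azide can add across this alkyne compare at their transition states.

In the azide `Clc1ccccc1[N:1]=[N+:5]=[N-:9]`, N1 carries the benzene ring, and a chlorine sits on the ring carbon next to the one bonded to N1. N5 stands in the middle of the nitrogen chain and N9 at its free end. In the alkyne `COC[C:2]#[CH:6]`, a triple bond joins C2 and C6. C2 carries the methoxymethyl group and C6 carries one hydrogen.

Each product holds a five-membered triazole ring. Both paths engage the same four atoms, N1, N9, C2 and C6, and N5 stays between N1 and N9. The substituted carbon at terminal nitrogen path is drawn as `Clc1ccccc1[N:1]=[N+:5]=[N-:9].COC[C:2]#[CH:6]>>COC[c:2]1[n:9][n:5][n:1](-c2ccccc2Cl)[cH:6]1`. Its new bonds are N1-C6 and N9-C2, and C6 with its hydrogen becomes the ring neighbour of N1. The substituted carbon at substituted nitrogen path is drawn as `Clc1ccccc1[N:1]=[N+:5]=[N-:9].COC[C:2]#[CH:6]>>COC[c:2]1[n:1](-c2ccccc2Cl)[n:5][n:9][cH:6]1`. Its new bonds are N1-C2 and N9-C6, and the aryl group on N1 and the methoxymethyl group on C2 end up on neighbouring ring atoms.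

From the structures the forecaster reasoned that the methoxymethyl group would withdraw a small amount of electron density from the alkyne. It thought that this would enlarge the orbital coefficient on C6 in the alkyne's acceptor orbital, while the azide's donor orbital was mistakenly expected to be largest on N9, when in an azide it is largest on the substituted nitrogen, here N1. The forecaster took that pairing to join N9 to C2 and N1 to C6, though its own premise would join N9 to C6, and judged the effect small. The forecaster argued that the chlorine beside N1 would make it awkward to bring C2 and its ether arm onto that nitrogen, and that the bare C6 would sit comfortably there. The forecaster expected that the substituted carbon at terminal nitrogen path would have the lower barrier.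

Unless something else is named, an energy here is an electronic energy at ωB97M-V/def2-TZVP on geometries from B3LYP-D3(BJ)/def2-SVP in the gas phase and a barrier is counted from the separated molecules. On the barriers themselves, the blind forecast that the substituted carbon at terminal nitrogen path would have the lower barrier does not hold: the barrier in electronic energy above the separated molecules at ωB97M-V/def2-TZVP//B3LYP-D3(BJ)/def2-SVP in the gas phase on the substituted carbon at terminal nitrogen path, 16.7 kcal/mol, and that on the substituted carbon at substituted nitrogen path, 15.8 kcal/mol, are about the same. Put as a gap, the barrier in electronic energy above the separated molecules at ωB97M-V/def2-TZVP//B3LYP-D3(BJ)/def2-SVP in the gas phase of the substituted carbon at substituted nitrogen path and that of the substituted carbon at terminal nitrogen path lie 0.9 kcal/mol apart, which counts as about the same. For the fork as a whole, the substituted carbon at substituted nitrogen path and the substituted carbon at terminal nitrogen path lie too close to name a winner.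

What do the two transition states look like? Charges are IAO charges and bond orders are Wiberg bond orders in the IAO basis, at B3LYP-D3(BJ)/def2-SVP. The new bonds of the first orientation come to this: N1-C6 has covered 22% of the way to its product bond order at the transition state of the substituted carbon at terminal nitrogen path, and N9-C2 has covered 23% of the way to its product bond order. Setting this pair of bonds side by side, at the transition state of the substituted carbon at terminal nitrogen path, N9-C2 and N1-C6 are about equally far along. Turning to the other orientation, N1-C2 has covered 21% of the way to its product bond order at the transition state of the substituted carbon at substituted nitrogen path, and N9-C6 has covered 26% of the way to its product bond order. On the place of the saddle points along the way from reactants to products, the transition state is early in both paths.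

The azide termini come next: the two paths are about the same in the charge on N1 and the charge on N9, all at the transition state. At the alkyne end, the calculation finds a charge of -0.19 e on C6 at the transition state of the substituted carbon at terminal nitrogen path and a charge of -0.05 e on C2. In the other orientation the two carbons show a charge of -0.21 e on C6 at the transition state of the substituted carbon at substituted nitrogen path and a charge of -0.03 e on C2.

For the products `COCc1cn(-c2ccccc2Cl)nn1` and `COCc1cnnn1-c1ccccc1Cl`, the reaction energy in electronic energy between the separate, relaxed molecules of the two sides at ωB97M-V/def2-TZVP//B3LYP-D3(BJ)/def2-SVP in the gas phase on the substituted carbon at terminal nitrogen path, -74.8 kcal/mol, and that on the substituted carbon at substituted nitrogen path, -75.1 kcal/mol, are about the same. With the energies taken from the geometry optimisation itself, the barrier in electronic energy above the separated molecules at B3LYP-D3(BJ)/def2-SVP in the gas phase on the substituted carbon at terminal nitrogen path, 11.7 kcal/mol, is higher than that on the substituted carbon at substituted nitrogen path, 9.3 kcal/mol.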